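Bonds to make and break, from `C[N@+:5](c1ccco1)([CH2:3][C:9]#[CH:4])[O-:1]>>C[N:5](c1ccco1)[O:1][CH:4]=[C:9]=[CH2:3]`: C4-O1 forms and C3-N5 breaks. In the reactant O1 sits on N5 with a formal negative charge, and N5 carries a formal positive one. In the product O1 holds on to N5 and is also bonded to the terminal alkyne carbon C4, while the methylene carbon C3 has come off N5. The charges are gone and N5 keeps its methyl group and its ring. The three-carbon chain stays in one piece: C9-C3 rises to a double bond, and C4-C9, drawn triple in the reactant, is drawn double in the product, which leaves an allene on O1.

What gets changed: the group on N5. One member has 2-furyl, `[CH:4]#[C:9][CH2:3][N@@+:5](C)([O-:1])c1ccco1`, and the other has 3-methoxyphenyl, `[CH:4]#[C:9][CH2:3][N@@+:5](C)([O-:1])c1cccc(OC)c1`. In the 2-furyl member the ring oxygen stands right next to the carbon bonded to N5. In the 3-methoxyphenyl member the methoxy group stands two ring bonds away from that carbon. Either way the group is attached directly to an atom that loses a bond, N5 in C3-N5. C4-O1 forms one atom out, at O1. Everything else in the two molecules is identical.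

Open questions. Does swapping this group move the barrier at all, and in which direction? Does C3-N5, right at the changed atom, respond at the transition state? And C4-O1, one atom out? Where does the step end in each member?

Note for later: the setting, unless another is named: electronic energy, ωB97M-V/def2-TZVP//B3LYP-D3(BJ)/def2-SVP, the gas phase, with a barrier measured from the reactant at its lowest located minimum. On the barrier, the calculation has it that from the 2-furyl member to the 3-methoxyphenyl member the barrier in electronic energy above the reactant at its lowest located minimum at ωB97M-V/def2-TZVP//B3LYP-D3(BJ)/def2-SVP in the gas phase goes up by 1.1 kcal/mol, from 21.1 kcal/mol to 22.2 kcal/mol.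

On to the two transition states, read side by side. For reading them, bond orders are Wiberg bond orders in the IAO basis, at B3LYP-D3(BJ)/def2-SVP. Start with C3-N5, the bond at the changed atom, and hold C4-O1 against it in each member. At the transition state of the 2-furyl member, C4-O1 is less advanced than C3-N5. At the transition state of the 3-methoxyphenyl member, C3-N5 is further along than C4-O1. As for the position on the path, the transition state is early in both members. Now the lengths and the progress of the bonds: the two members are about the same in the C4-O1 distance, the C3-N5 distance, the mean share of their change in bond order that the two forming and breaking bonds have made and the synchronicity, all at the transition state.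

On where the step ends, the reaction energy in electronic energy between the reactant and the product, each at its lowest located minimum at ωB97M-V/def2-TZVP//B3LYP-D3(BJ)/def2-SVP in the gas phase for the 3-methoxyphenyl member, -19.0 kcal/mol, is higher than that for the 2-furyl member, -20.2 kcal/mol. One more comparison for these notes, at the level used for the geometries: the barrier in electronic energy above the reactant at its lowest located minimum at B3LYP-D3(BJ)/def2-SVP in the gas phase for the 2-furyl member, 10.8 kcal/mol, is lower than that for the 3-methoxyphenyl member, 12.3 kcal/mol.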